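`CC[c:7]1o[cH:6][cH:4][cH:8]1.C[N:9]=[O:3]>>CC[C@:7]12O[C@H:6]([CH:4]=[CH:8]1)[O:3][N:9]2C`

`CC(=O)N[c:7]1o[cH:6][cH:4][cH:8]1.C[N:9]=[O:3]>>CC(=O)N[C@@:7]12O[C@@H:6]([CH:4]=[CH:8]1)[O:3][N:9]2C`

The two reactions drawn here belong to one class: read from left to right, each is a hetero-Diels-Alder reaction of a diene with a heterodienophile.

Same in both members: the partner is the nitroso compound with a methyl group on N9 and a double bond from N9 to O3, and the other molecule is a furan, its ring oxygen sitting between C7 and C6, with C8 and C4 completing the ring. C7, C8, C4 and C6 are the diene carbons. Two bonds form in each member: C7-N9 and C6-O3. As drawn, no bond breaks outright. C7-C8, C4-C6 and N9-O3 each drop to a single bond, and C8-C4 rises to a double bond. Now the one change. The ethyl member carries an ethyl group on C7; the acetamido member carries an acetamido group there, joined through its amide nitrogen. The varied group therefore sits directly on an atom that gains a new bond, while C6 carries just a hydrogen. Each product is bicyclic: a six-membered ring runs through C7, C8, C4, C6, O3 and N9, and the furan oxygen bridges C7 and C6. N9 carries its methyl group within that ring, and the varied group stays on bridgehead C7.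

At 1.0 kcal/mol or less a gap counts as too close to call; the zero of both barriers is the separated molecules; each structure is optimised at B3LYP-D3(BJ)/def2-SVP, and the harmonic frequencies are computed on it at the same level; all barriers here come from one level, B3LYP-D3(BJ)/def2-SVP, in the gas phase; the free energies are for 298.15 K, each molecule taken as an ideal gas at 1 atm; from two separated molecules a barrier in free energy also counts the free motion that is lost when the two move as one at the saddle point, which the electronic energy leaves out. Each member's transition state is the exo one; the endo paths are not compared here.

For the ethyl member the barrier in electronic energy is 16.6 kcal/mol, for the acetamido member it is 17.8 kcal/mol: the ethyl member has the lower one, by 1.2 kcal/mol.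

The ethyl member's barrier stands at 31.6 kcal/mol and the acetamido member's at 34.0 kcal/mol in free energy, a gap of 2.4 kcal/mol with the ethyl member as the lower.

The ethyl member's barrier moves by +15.0 kcal/mol from electronic energy to free energy, the acetamido member's by +16.2 kcal/mol; the acetamido member's barrier less the ethyl member's makes a gap of +1.2 kcal/mol before the change and of +2.4 kcal/mol after, a move of 1.2 kcal/mol.

Among 509 counted pairs that 516 reactions of the class form, a barrier's move has a median size of 15.2 kcal/mol, a gap's move one of 0.4 kcal/mol, and eight of ten gaps move by no more than 0.7 kcal/mol; where the gap is called in electronic energy, in 357 pairs, the order holds in free energy in 325, turns in none and is too close to call in 32; this pair is one of those counted.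

Where a further pair of the class comes in, take the gap in electronic energy as the estimate of the gap in free energy, usually to within 0.7 kcal/mol; a barrier by itself moves by 15.2 kcal/mol in the median, at least twice as far as a gap (0.4 kcal/mol); these numbers are on the change of the kind of energy alone, not on how true the harmonic treatment is.

For this pair the gap's move is 1.2 kcal/mol: beyond the 0.7 kcal/mol of eight in ten; the order of the two holds, with the ethyl member the lower in electronic energy as in free energy.

How often such an estimate holds was counted on some computed cases of the class; for further cases it may hold less often.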